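Begin with the groups that flank the turning bond, in `c1(Cl)c([O:8][c:9]2ccc(F)[cH:3][c:2]2-[c:10]2[cH:4]c(n[n:7]2[CH3:6])OC)cc(F)c(S(Nc2ncsc2)(=O)=O)c1`, molecule A, and in `[O:14]([c:17]1[c:19](-[c:20]2[cH:16]c3nc(nc(c3c[c:15]2[CH3:18])N)N)[cH:13]c(cc1)C=O)CC`, molecule B. What sits there? Next to the axis of molecule A, C3 bears a hydrogen, C9 bears an ether oxygen, C4 bears a hydrogen and N7 bears a methyl group. Around C19-C20 of molecule B, C17 bears an ether oxygen, C13 bears a hydrogen, C15 bears a methyl group and C16 bears a hydrogen. You find the same set of neighbours in both drawings, and that is the likeness. Now read the differences at the bond. In molecule A a benzene ring meets a five-membered ring with adjacent nitrogens, and the methyl group hangs on one of those nitrogens. In molecule B a benzene ring meets a six-membered carbon ring fused to a further ring containing nitrogens, and the methyl group hangs on carbon. The ether oxygen of molecule A carries another benzene ring, while that of molecule B carries an ethyl group. In each the step is the passage of two linked aromatic rings through a common plane. On the way through, each neighbour has to pass one on the other ring. The source of both geometries and energies is OrbMol v2, a neural network potential. Take molecule A first. Which edges meet? In the flat form of molecule A C9 lines up with C4, and C3 with N7. How far does the ring travel? The angle between the two ring planes of molecule A is about 60° in the form it leaves, 4° in the transition structure and about 45° in the form it reaches. The torsion angle C9-C2-C10-N7 of molecule A measures 176° at the saddle. What touches on each edge? On the edge where C9 of molecule A faces C4, the closest contact at the saddle point is O8···H4 at 2.29 Å. At the saddle point, where C3 of molecule A meets N7, H3···H6 is down to 2.04 Å. Does the axis itself respond? In the form it leaves C2-C10 of molecule A is 1.47 Å, at the transition state 1.48 Å, in the form it reaches 1.47 Å. And the angle beside it? The angle C9-C2-C10 of molecule A is 122° in the form it leaves, 122° at the transition state and 121° in the form it reaches. Energies are gas-phase electronic energy, measured from the first minimum. The passage costs a climb of 7.2 kcal/mol to the saddle point for molecule A. One starting conformer of each molecule was followed. The step of molecule A ends 1.7 kcal/mol above its start. That leaves a return barrier of molecule A of 5.5 kcal/mol. The potential was trained to match ωB97M-V in def2-TZVPD. Turn now to molecule B. Which edges meet here? At the saddle point C17 of molecule B faces C16 and C13 faces C15. How far does this ring travel? The twist of one ring against the other of molecule B moves from about 70° through 0° in the transition state to about 70°. The dihedral angle C17-C19-C20-C15 of molecule B is -179° in the transition structure. What touches on each edge this time? Where C17 of molecule B passes C16, O14···H16 closes to 1.93 Å in the transition structure. At the transition state, where C13 of molecule B meets C15, H13···H18 is down to 1.89 Å. Does this axis respond? C19-C20 of molecule B reads 1.51 Å at the saddle, against 1.49 Å in the form it leaves and 1.49 Å in the form it reaches. And the angle beside it? The angle C17-C19-C20 of molecule B reads 125° in the transition state, against 120° in the form it leaves and 120° in the form it reaches. What does this passage cost? It takes a barrier of 14.1 kcal/mol for molecule B. End minus start of molecule B is 0.1 kcal/mol, too little to call one the lower. Molecule B has the higher barrier, 6.9 kcal/mol above that of molecule A. Hold that figure with care. These molecules differ in more than the groups beside the axis. How many routes did you follow? Each molecule has one located saddle point here, and others may exist.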